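I start with what is drawn. The azide `[N-:2]=[N+:5]=[N:3]c1cccc(F)c1` carries an aryl ring on N3, and that ring has a fluorine meta to the azide. N3 is bonded to the central N5, and N5 is bonded to the terminal N2. N2 has no substituent at all. Both ends of the azide are nitrogen, and only N3 carries a group. I call those two ends different.

Now the other molecule. The cyclopropene `C[C:6]1=[CH:4]C1` is a ring of three carbons. Its double bond joins C4 and C6. C6 bears the methyl group and C4 bears a hydrogen. The third ring carbon is a methylene that takes no part in the bond changes. This molecule has two different ends as well.

Two different ends on each side give me two pairings. I write both down.

In one pairing N3 goes to C6 and N2 goes to C4: `Fc1cccc([N:3]=[N+:5]=[N-:2])c1.C[C:6]1=[CH:4]C1>>C[C@:6]12C[C@H:4]1[N:2]=[N:5][N:3]2c1cccc(F)c1`. The new bonds are N3-C6 and N2-C4. This is the methyl-bearing carbon at substituted nitrogen path, and it ends in `C[C@]12C[C@H]1N=NN2c1cccc(F)c1`.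

In the other pairing the partners are crossed: `Fc1cccc([N:3]=[N+:5]=[N-:2])c1.C[C:6]1=[CH:4]C1>>C[C@@:6]12C[C@@H:4]1[N:3](c1cccc(F)c1)[N:5]=[N:2]2`. The new bonds are N3-C4 and N2-C6. This is the methyl-bearing carbon at terminal nitrogen path, and it ends in `C[C@@]12C[C@@H]1N(c1cccc(F)c1)N=N2`.

I check what the two have in common. Two bonds form on each path. In each product C4-C6 drops to a single bond, and N3-N5 drops to a single bond. The ring of three carbons stays closed, and it now shares C4 and C6 with a new ring of five atoms. At each transition state the reacting atoms form a ring of five atoms. The difference lies in one placement. In one product the aryl-bearing nitrogen sits on the carbon with the methyl group. In the other it sits on the carbon with the hydrogen.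

Which of the two has the lower barrier? I set down the forecaster's line of thought. The forecaster thought that the only question was which way round the azide would add. The forecaster reasoned that the filled orbital of the alkene would meet the empty orbital of the azide. The forecaster reasoned that this empty orbital would be largest on N2, and that N2 would be the electrophilic end. The forecaster reasoned that the methyl group would raise the coefficient on the carbon remote from it, and that C4 would be the richer carbon. The forecaster expected that N2 would bond C4 and that N3 would bond C6. The forecaster expected that the methyl-bearing carbon at substituted nitrogen path would have the lower barrier.

The level is ωB97M-V/def2-TZVP//B3LYP-D3(BJ)/def2-SVP in the gas phase and the energies are given in electronic energy, unless something else is named; a barrier is counted from the separated molecules. On the two barriers, the blind forecast that the methyl-bearing carbon at substituted nitrogen path would have the lower barrier does not hold: the barrier in electronic energy above the separated molecules at ωB97M-V/def2-TZVP//B3LYP-D3(BJ)/def2-SVP in the gas phase on the methyl-bearing carbon at substituted nitrogen path, 15.0 kcal/mol, and that on the methyl-bearing carbon at terminal nitrogen path, 15.3 kcal/mol, are about the same.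

I take the gap next. The barrier in electronic energy above the separated molecules at ωB97M-V/def2-TZVP//B3LYP-D3(BJ)/def2-SVP in the gas phase of the methyl-bearing carbon at terminal nitrogen path and that of the methyl-bearing carbon at substituted nitrogen path lie 0.3 kcal/mol apart, which counts as about the same. The methyl-bearing carbon at substituted nitrogen path and the methyl-bearing carbon at terminal nitrogen path lie too close to name a winner.

Now I look inside the transition states. The bond orders are of Wiberg's kind, in the IAO basis and the charges are IAO charges, at B3LYP-D3(BJ)/def2-SVP. The transition state is early in both paths. The two paths are about the same in the mean share of their change in bond order that the two forming bonds have made and the charge on N2, all at the transition state.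

I want to know what differs, so I ask how evenly each path makes its two new bonds. The synchronicity at the transition state of the methyl-bearing carbon at substituted nitrogen path, 0.87, is smaller than that at the transition state of the methyl-bearing carbon at terminal nitrogen path, 0.96. For one of the two I can name the bonds: N2-C6 and N3-C4 are about equally far along at the transition state of the methyl-bearing carbon at terminal nitrogen path.

I read the charges path by path, at the reacting atoms. The pairing of N3 with C6 shows -0.21 e on N3 at the transition state of the methyl-bearing carbon at substituted nitrogen path, with 0.05 e on C6 and -0.17 e on C4. The pairing of N3 with C4 shows -0.19 e on N3 at the transition state of the methyl-bearing carbon at terminal nitrogen path, with 0.01 e on C6 and -0.13 e on C4.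

I move on to the two products. The reaction energy in electronic energy between the separate, relaxed molecules of the two sides at ωB97M-V/def2-TZVP//B3LYP-D3(BJ)/def2-SVP in the gas phase on the methyl-bearing carbon at terminal nitrogen path, -55.9 kcal/mol, is lower than that on the methyl-bearing carbon at substituted nitrogen path, -54.4 kcal/mol.

One more pair of barriers remains. The barrier in electronic energy above the separated molecules at B3LYP-D3(BJ)/def2-SVP in the gas phase on the methyl-bearing carbon at substituted nitrogen path, 9.2 kcal/mol, and that on the methyl-bearing carbon at terminal nitrogen path, 9.8 kcal/mol, are about the same.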